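The bonds to make in `[CH:2]#[N+:7][CH2-:4].CC[C:3](C(=O)OC)=[CH2:6]>>CC[C@@:3]1(C(=O)OC)[CH2:4][N:7]=[CH:2][CH2:6]1` are C2-C6 and C4-C3; C6-C3 drops to a single bond, and no bond breaks outright.

On the left stands the nitrile ylide `[CH:2]#[N+:7][CH2-:4]`, which carries hydrogens and no other groups. Its chain runs C2, N7, C4. C2 carries one hydrogen and is triple-bonded to N7. N7 carries the formal plus charge. C4 carries two hydrogens and the formal minus charge. Beside it stands the alkene `[CH2:6]=[C:3](CC)C(=O)OC`. C6 is its plain methylene end. C3 is the other alkene carbon, and it carries both of the molecule's groups: an ethyl group and a methyl ester group. On the right stands the product `CC[C@]1(C(=O)OC)CC=NC1`, which has no formal charges.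

As drawn, from left to right, this step is a 1,3-dipolar cycloaddition of a nitrile ylide to an alkene.

Now follow the atoms across the arrow, the way you check a ring disconnection on a synthetic plan. C2-C6 joins the carbon with one hydrogen to the methylene end of the alkene. C4-C3 joins the ylide's methylene carbon to the alkene carbon that holds the ethyl and the ester. Of the four carbons taking part in new bonds, C3 is the one with groups on it; C2, C4 and C6 carry hydrogens.

The product holds a five-membered ring with one nitrogen in it. Walking round from C3, you meet C4, N7, C2 and C6, and then you are back at C3. C4 and C6 are now ring methylene groups, and C2 keeps its one hydrogen. The carbon-nitrogen triple bond of the ylide is drawn as a double bond in the product, and that double bond stays in the ring. C3 ends up with four carbon neighbours: the ethyl group, the ester carbon, C4 and C6. These are four different groups, so C3 is a stereocentre, and the product is drawn as one configuration.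

The calculation follows the path from the saddle point down to both ends. In its transition state, the ester carbonyl group is s-cis to the reacting C6-C3 double bond.

Energies are electronic, at B3LYP-D3(BJ)/def2-SVP in the gas phase, counted from the complex of the two partners; how far a bond has come means the share made of its change in Wiberg bond order between the path's two ends. The step has a barrier of 4.2 kcal/mol and a reaction energy of -63.6 kcal/mol. The saddle point has C2-C6 at 2.30 Å (bond order 0.29) and C4-C3 at 2.69 Å (bond order 0.15). The 166 steps of its class, computed alike, have a median of 23% for how far the two forming bonds have come at the saddle point, and eight of ten lie between 17% and 27%; here it is 21% on the mean: this step lies inside that span. Halved at the median of their reaction energies, -61.9 kcal/mol, these steps show a median of 22% at the saddle points of the more downhill half and of 24% in the other half: in this class the bonds have come less far at the saddle points of the more downhill steps; this step is of the more downhill half. Three classes computed alike, in the order of their median reaction energies, each with that median and with the median of how far the bonds have come at its saddle points: this step's own class, 166 steps: -61.9 kcal/mol, 23%; 43 steps of the kind a retro-Diels-Alder loss of an alkene from a bicyclooctadiene to an arene: -10.3 kcal/mol, 50%; 128 steps of the kind a loss of dihydrogen from a five-membered ring (a 1,4-elimination across the ring): +10.1 kcal/mol, 47%. A next step of this step's class has 6 points to allow for around the class's median: eight of ten or more of its steps keep within that; less far the more downhill that next step is. For steps of this kind the more reliable ωB97M-V/def2-TZVP puts the reaction energy about 8 kcal/mol lower than B3LYP-D3(BJ)/def2-SVP does, which would make it about -72 kcal/mol for this step. At ωB97M-V/def2-TZVP the median reaction energy for this step's class would be about -70 kcal/mol in place of -61.9 kcal/mol.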